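Notes to self on what "the barrier" means for one saddle point. Start from the drawing. The furan `Br[c:7]1[cH:5][cH:3][cH:8]o1` carries bromine on C7, next to the ring oxygen; its other oxygen-bound carbon, C8, bears hydrogen. The alkyne `[CH:9]#[C:6]C#N` has a cyano group on C6 and a hydrogen on C9. C7-C6 forms and C8-C9 forms, giving `N#CC1=C[C@@H]2C=C[C@@]1(Br)O2`, and the reacting atoms make a ring of six atoms at the transition state.

The forecaster reasoned that the cyano group would make the alkyne a better acceptor for the furan. It thought that bromine on C7 would work slightly against this. The forecaster expected a barrier below that of a plain alkyne with furan but above that of a very good diene. For the reaction energy, the forecaster argued that trading two pi bonds for two sigma bonds should release energy, but that the furan's lost ring stabilisation and the rigid bicyclic frame would eat into the gain.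

Convention for these notes: what follows is electronic energy at ωB97M-V/def2-TZVP on geometries from B3LYP-D3(BJ)/def2-SVP in the gas phase wherever nothing else is named, with each barrier counted from the separated molecules. At the saddle point the calculation gives a 22.3 kcal/mol barrier in electronic energy above the separated molecules at ωB97M-V/def2-TZVP//B3LYP-D3(BJ)/def2-SVP in the gas phase. On the height of it, the blind forecast of 20.0 kcal/mol for the barrier in electronic energy above the separated molecules at ωB97M-V/def2-TZVP//B3LYP-D3(BJ)/def2-SVP in the gas phase was 2.3 kcal/mol too low. The blind forecast of -15.0 kcal/mol for the reaction energy in electronic energy between the separate, relaxed molecules of the two sides at ωB97M-V/def2-TZVP//B3LYP-D3(BJ)/def2-SVP in the gas phase was 4.1 kcal/mol too high.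

Now the kinds of energy, one at a time. Going from electronic energy to electronic energy with zero-point energy at B3LYP-D3(BJ)/def2-SVP in the gas phase moves the barrier, counted from the separated molecules, by 0.6 kcal/mol, which counts as about the same. Going from electronic energy to enthalpy at B3LYP-D3(BJ)/def2-SVP in the gas phase moves the barrier, counted from the separated molecules, by 0.0 kcal/mol, which counts as about the same. Next step along, going from electronic energy to free energy (harmonic, 1 atm) at B3LYP-D3(BJ)/def2-SVP in the gas phase raises the barrier, counted from the separated molecules, by 11.7 kcal/mol. The treatment of low modes after Grimme lets each vibration's entropy lie between that of a harmonic oscillator and that of a free rotor, closer to the rotor the softer the vibration, while zero-point energy and enthalpy stay harmonic. With it the same saddle point shows a 34.4 kcal/mol barrier in free energy (low modes after Grimme, 1 atm) above the separated molecules at ωB97M-V/def2-TZVP//B3LYP-D3(BJ)/def2-SVP in the gas phase. Changing the standard state leaves a 32.5 kcal/mol barrier in free energy (low modes after Grimme, 1 M) above the separated molecules at ωB97M-V/def2-TZVP//B3LYP-D3(BJ)/def2-SVP in the gas phase.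

Then the level of theory: on the geometries optimised at B3LYP-D3(BJ)/def2-SVP, the saddle point's and those of the minima on both sides, the barrier in electronic energy above the separated molecules in the gas phase comes to 16.8 kcal/mol at B3LYP-D3(BJ)/def2-SVP, 15.3 kcal/mol at B3LYP-D3(BJ)/6-31G(d), 19.6 kcal/mol at M06-2X/6-31G(d), 13.7 kcal/mol at PBE0-D3(BJ)/def2-SVP and 22.3 kcal/mol at ωB97M-V/def2-TZVP. Against the geometry's own level, going from B3LYP-D3(BJ)/def2-SVP to M06-2X/6-31G(d)//B3LYP-D3(BJ)/def2-SVP, in electronic energy in the gas phase, raises the barrier, counted from the separated molecules, by 2.8 kcal/mol. Likewise, going from B3LYP-D3(BJ)/def2-SVP to PBE0-D3(BJ)/def2-SVP//B3LYP-D3(BJ)/def2-SVP, in electronic energy in the gas phase, lowers the barrier, counted from the separated molecules, by 3.1 kcal/mol.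

Solvent models come at the end. Going from the gas phase to the SMD (solvation model based on density) continuum model of toluene at B3LYP-D3(BJ)/def2-SVP, in electronic energy, lowers the barrier, counted from the separated molecules, by 1.4 kcal/mol. Going from the gas phase to the SMD (solvation model based on density) continuum model of acetonitrile at B3LYP-D3(BJ)/def2-SVP, in electronic energy, lowers the barrier, counted from the separated molecules, by 2.9 kcal/mol.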